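The same two molecules stand at the start of both paths: the diene `C1[CH:1]=[CH:8][CH:2]=[CH:3]1` and the aldehyde `CO/[CH:9]=[CH:4]/C=O`. In the diene ring, C1 and C3 are the two ends of the diene unit, and a methylene carbon links them. In the aldehyde, C9 carries the methoxy group and C4 carries the formyl group. The whole change reads `C1[CH:1]=[CH:8][CH:2]=[CH:3]1.CO/[CH:9]=[CH:4]/C=O>>CO[C@@H:9]1[C@@H:1]2C[C@@H:3]([CH:2]=[CH:8]2)[C@H:4]1C=O`.

Which bonds change on each path? The list is one and the same for both. Two bonds form, C1-C9 and C3-C4. C8-C2 rises to a double bond, while C1-C8, C2-C3 and C9-C4 each drop to a single bond. On either path, the reacting atoms form a ring of six atoms at the transition state, with the diene unit s-cis. In the drawn product, C1, C8, C2, C3, C4 and C9 make up a six-membered ring, and the methylene carbon remains as a one-carbon bridge between C1 and C3.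

What, then, separates the paths? They go by two names, endo and exo, and they end in two different structures: `CO[C@H:9]1[C@H:4](C=O)[C@@H:3]2[CH:2]=[CH:8][C@H:1]1C2` on the endo path and `CO[C@@H:9]1[C@@H:4](C=O)[C@@H:3]2[CH:2]=[CH:8][C@H:1]1C2` on the exo path. As drawn, these two differ in configuration at C9 and at C4. Three questions stay open. What does each transition state look like? How high is each barrier? And what sets one transition state apart from the other?

Take the endo path. Its optimised saddle point has C1-C9 at 1.93 Å and C3-C4 at 2.61 Å at the endo transition state. Throughout this text, by bond order is meant the Wiberg bond order in the IAO basis, by charge the IAO charge, at B3LYP-D3(BJ)/def2-SVP. Which of the two new bonds has come further here? In the calculation, C1-C9 is further along than C3-C4 at the endo transition state.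

Now the exo path. Its saddle point has C1-C9 at 1.97 Å and C3-C4 at 2.44 Å at the exo transition state. The same question applies to this structure, and the answer is that C1-C9 is further along than C3-C4 at the exo transition state.

How high are the two barriers, measured from one common zero? For all that comes next, the level is ωB97M-V/def2-TZVP//B3LYP-D3(BJ)/def2-SVP in the gas phase and the energies are given in electronic energy, unless something else is named; a barrier is counted from the separated molecules. Setting the two paths side by side, from the endo path to the exo path the barrier in electronic energy above the separated molecules at ωB97M-V/def2-TZVP//B3LYP-D3(BJ)/def2-SVP in the gas phase goes up by 1.7 kcal/mol, from 19.5 kcal/mol to 21.2 kcal/mol. The endo path is favoured over the exo path, of the paths computed.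

Do the two products stand apart in energy? The reaction energy in electronic energy between the separate, relaxed molecules of the two sides at ωB97M-V/def2-TZVP//B3LYP-D3(BJ)/def2-SVP in the gas phase on the endo path, -21.9 kcal/mol, and that on the exo path, -21.7 kcal/mol, are about the same.

Where do the two transition states part, then? Begin with the bond between the methoxy-bearing carbon and the diene: C1-C9 at the exo transition state, 1.97 Å, is longer than that bond at the endo transition state, 1.93 Å. Next comes the bond to the formyl-bearing carbon: C3-C4 at the endo transition state, 2.61 Å, is longer than that bond at the exo transition state, 2.44 Å.

Where does each saddle point stand along its own path? In the calculation, the endo transition state is early, and the exo transition state is central.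

What do the charges on the reacting carbons show? The two paths are about the same in the charge on C1 and the charge on C9, all at the transition state. At C4, the atom with the formyl group, the charge on C4 at the endo transition state, -0.24 e, is more positive than that at the exo transition state, -0.27 e. On the diene side, the two structures have C3 with a charge of -0.11 e at the endo transition state and C3 with a charge of -0.09 e at the exo transition state.

Another comparison concerns the barriers themselves: the barrier in electronic energy above the separated molecules at B3LYP-D3(BJ)/def2-SVP in the gas phase on the exo path, 15.3 kcal/mol, is higher than that on the endo path, 13.8 kcal/mol.

And the C3-C4 distance at the transition state, does it go along with the barrier?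

In this pair the lower barrier in electronic energy above the separated molecules at ωB97M-V/def2-TZVP//B3LYP-D3(BJ)/def2-SVP in the gas phase goes with the longer C3-C4 distance at the transition state.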